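`COC(OC)[C@H:1]([CH:6]=[CH2:4])[N+:3](C)(C)[O-:7]>>COC(OC)/[CH:1]=[CH:6]\[CH2:4][O:7][N:3](C)C`

`C[N+:3](C)([C@@H:1](c1ccncc1)[CH:6]=[CH2:4])[O-:7]>>C[N:3](C)[O:7][CH2:4]/[CH:6]=[CH:1]\c1ccncc1`

Taken from left to right as drawn, each of the two reactions is a [2,3]-Meisenheimer rearrangement of an allylic amine oxide.

The single change is the group on C1: the dimethoxymethyl member has a dimethoxymethyl group there, the 4-pyridyl member a 4-pyridyl group. The dimethoxymethyl group is joined to C1 through its central carbon, which bears two methoxy groups; the 4-pyridyl group is joined through the ring carbon opposite the ring nitrogen. On the left-hand side of both reactions, C1 is a saturated carbon bonded to that group, to one hydrogen, to C6 and to N3. C6 is double-bonded to the methylene end, C4. N3 carries two methyl groups and O7, with a positive formal charge on N3 and a negative one on O7. On the right-hand side of both, the chain runs N3, O7, C4, C6, C1, and both formal charges are gone. The right-hand side has a new bond, C4-O7, and C1-N3 is lost. C6-C1 rises to a double bond, and C4-C6 drops to a single bond. The changed group sits directly on C1 on each side, an atom whose bonds change.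

What is compared throughout is the electronic reaction energy in the gas phase; for both members the reaction energy is taken between the reactant and the product, each at its lowest located minimum, right-hand side less left-hand side; reaction energies are ranked with their signs, the more negative being the lower, and not ranked at 1.0 kcal/mol or less apart; the same structures, those optimised at B3LYP-D3(BJ)/def2-SVP, are used at both levels. At B3LYP-D3(BJ)/def2-SVP the reaction energy of the dimethoxymethyl member is -16.1 kcal/mol and that of the 4-pyridyl member -18.2 kcal/mol; the 4-pyridyl member's reaction energy is the lower of the two, by 2.1 kcal/mol. At ωB97M-V/def2-TZVP, -12.2 kcal/mol is computed as the reaction energy of the dimethoxymethyl member, -13.7 kcal/mol as that of the 4-pyridyl member: a difference of 1.5 kcal/mol, and the 4-pyridyl member lies lower. The difference, the 4-pyridyl member's reaction energy less the dimethoxymethyl member's, is what a formal exchange would cost or give: the 4-pyridyl member's reaction forwards together with the dimethoxymethyl member's backwards. As the level changes, the dimethoxymethyl member's reaction energy shifts by +3.9 kcal/mol, the 4-pyridyl member's by +4.5 kcal/mol: the difference goes from -2.1 kcal/mol to -1.5 kcal/mol, a change of 0.6 kcal/mol. For 128 counted pairs from 81 reactions of the class, a pair's difference changes by a median of 0.7 kcal/mol, against 2.7 kcal/mol for a reaction energy alone, both as sizes; in eight pairs out of ten the change is 1.2 kcal/mol or less; a lower member is named at B3LYP-D3(BJ)/def2-SVP in 81 pairs; at ωB97M-V/def2-TZVP that member stays lower in 63, gives way in none, and the call is too close in 18; the pairs counted for the class include this pair. Given a further pair from this class, carry the difference at B3LYP-D3(BJ)/def2-SVP over unchanged; eight times out of ten the difference at ωB97M-V/def2-TZVP lies within 1.2 kcal/mol of that; the ranking is kept in 63 of 81 ranked pairs; single reaction energies are shifted at least twice as much, 2.7 kcal/mol against 0.7 kcal/mol in the median; whether either level is right in itself, these counts do not say. The rule, applied to this pair, misses by 0.6 kcal/mol, within the 1.2 kcal/mol allowed; and the 4-pyridyl member keeps the lower reaction energy from B3LYP-D3(BJ)/def2-SVP to ωB97M-V/def2-TZVP.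

How often such an estimate holds was counted on some computed cases of the class; for further cases it may hold less often.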